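The question is which numbers can stand as the barrier of the following step, and from where each of them is counted. In `CS[C:5](=[S:3])[O:6][c:1]1ccccc1-c1ccc(F)cc1>>CS[C:5]([S:3][c:1]1ccccc1-c1ccc(F)cc1)=[O:6]`, the bond C1-S3 has to form and the bond C1-O6 has to break. In the same step, O6-C5 rises to a double bond and C5-S3 drops to a single bond. The step drawn here, read from left to right, is a 1,3 shift of an aryl group from oxygen to sulfur in O-aryl thiono compounds. The aryl carbon C1 is the atom that changes partner: it starts on O6 and ends on S3, and both of these are attached to C5. The ring carbon next to C1 carries a fluorophenyl ring with fluorine at the para position, and C5 keeps its sulfur-bound methyl group from one end to the other.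

Four things are open. How high does the saddle point stand above the reactant? How does that height move from one kind of energy to the next? From which minimum is the height counted? And where does the step end?

Unless the sentence names something else, read every energy as electronic energy at ωB97M-V/def2-TZVP on geometries from B3LYP-D3(BJ)/def2-SVP in the gas phase and every barrier as measured from the reactant at its lowest located minimum. The climb to the saddle point comes out as a 42.5 kcal/mol barrier in electronic energy above the reactant at its lowest located minimum at ωB97M-V/def2-TZVP//B3LYP-D3(BJ)/def2-SVP in the gas phase. Zero-point energy is the next term, and with it the calculation has a 40.8 kcal/mol barrier in electronic energy with zero-point energy above the reactant at its lowest located minimum at ωB97M-V/def2-TZVP//B3LYP-D3(BJ)/def2-SVP in the gas phase. Next stands a 40.8 kcal/mol barrier in enthalpy above the reactant at its lowest located minimum at ωB97M-V/def2-TZVP//B3LYP-D3(BJ)/def2-SVP in the gas phase.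

The free energy of activation is the free energy of the transition state minus that of the reactant, the quantity that enters the rate constant of a step. The harmonic treatment yields a 41.1 kcal/mol barrier in free energy (harmonic, 1 atm) above the reactant at its lowest located minimum at ωB97M-V/def2-TZVP//B3LYP-D3(BJ)/def2-SVP in the gas phase. Treating the low modes after Grimme yields a 40.8 kcal/mol barrier in free energy (low modes after Grimme, 1 atm) above the reactant at its lowest located minimum at ωB97M-V/def2-TZVP//B3LYP-D3(BJ)/def2-SVP in the gas phase. Going from electronic energy to free energy (low modes after Grimme, 1 atm) at B3LYP-D3(BJ)/def2-SVP in the gas phase lowers the barrier, counted from the reactant at its lowest located minimum, by 1.7 kcal/mol. The other standard state appears in the next pair: the harmonic treatment comes to a 41.1 kcal/mol barrier in free energy (harmonic, 1 M) above the reactant at its lowest located minimum at ωB97M-V/def2-TZVP//B3LYP-D3(BJ)/def2-SVP in the gas phase, and the treatment of low modes to a 40.8 kcal/mol barrier in free energy (low modes after Grimme, 1 M) above the reactant at its lowest located minimum at ωB97M-V/def2-TZVP//B3LYP-D3(BJ)/def2-SVP in the gas phase.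

Next is the starting point of the count. The reactant side holds one molecule, `CSC(=S)Oc1ccccc1-c1ccc(F)cc1`, and no second partner enters. The barriers so far are all counted from its lowest minimum. The path begins at a minimum of its own, and from that starting point the calculation reports a 42.5 kcal/mol barrier in electronic energy above the minimum at the reactant end of the path at ωB97M-V/def2-TZVP//B3LYP-D3(BJ)/def2-SVP in the gas phase.

Where does the step lead? Its end is `CS[C:5](=[O:6])[S:3][c:1]1ccccc1-c1ccc(F)cc1`, where C1 is bound to S3 and O6 carries the double bond to C5. The step shows a reaction energy that comes to -13.3 kcal/mol in electronic energy between the minima at the two ends of the path at ωB97M-V/def2-TZVP//B3LYP-D3(BJ)/def2-SVP in the gas phase. The calculation also arrives at a reaction energy that comes to -11.8 kcal/mol in electronic energy between the minima at the two ends of the path at B3LYP-D3(BJ)/def2-SVP in the gas phase.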